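Question: for the rearrangement `C[CH:7]1C[N:8]=[CH:2][O:9]1>>C[CH:7]1C[N:8]1[CH:2]=[O:9]`, how high is the barrier, and how does the number move when the level of theory is changed on the same set of stationary points?

At the saddle point the bonds change within a ring of four atoms: C7, N8, C2 and O9. To see how this ring arises, start with the reactant `C[CH:7]1C[N:8]=[CH:2][O:9]1`. It is a five-membered ring in which O9 joins C7, the carbon that carries the methyl group, to C2. C2 is doubly bonded to N8, and N8 is linked back to C7 through an unlabelled methylene carbon. The product `C[CH:7]1C[N:8]1[CH:2]=[O:9]` holds a three-membered ring made of C7, that methylene carbon and N8, and N8 now bears a formyl group built from C2 and O9.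

Comparing the two drawings gives the list of changes. C7-O9 breaks, which opens the five-membered ring. C7-N8 forms, which closes the three-membered one. C2-O9 rises to a double bond and C2-N8 drops to a single bond. In effect C7 passes from the oxygen end to the nitrogen end of the three-atom unit N8, C2, O9, and these four atoms are the ring named above.

Two things are open. How high is the climb to this saddle point? How many kilocalories does the answer move when another level evaluates the same stationary points?

An energy needs a convention: what follows is electronic energy at B3LYP-D3(BJ)/def2-SVP in the gas phase wherever nothing else is named, with each barrier counted from the minimum at the reactant end of the path. The saddle point and both minima were optimised at that level, and every other level enters as a single-point evaluation on those structures.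

For the barrier itself, with the saddle point and the minima on both sides kept as optimised at B3LYP-D3(BJ)/def2-SVP, the barrier in electronic energy above the minimum at the reactant end of the path in the gas phase comes to 54.1 kcal/mol at B3LYP/def2-SVP, 60.4 kcal/mol at M06-2X/def2-TZVP, 58.6 kcal/mol at ωB97M-V/def2-TZVP and 53.6 kcal/mol at B3LYP-D3(BJ)/def2-SVP.

The reaction energies come next. The geometry's own level gives a reaction energy of 14.0 kcal/mol in electronic energy between the minima at the two ends of the path at B3LYP-D3(BJ)/def2-SVP in the gas phase. Leaving out the dispersion term gives a reaction energy of 13.4 kcal/mol in electronic energy between the minima at the two ends of the path at B3LYP/def2-SVP//B3LYP-D3(BJ)/def2-SVP in the gas phase. The second functional gives a reaction energy of 14.5 kcal/mol in electronic energy between the minima at the two ends of the path at M06-2X/def2-TZVP//B3LYP-D3(BJ)/def2-SVP in the gas phase. The third gives a reaction energy of 16.3 kcal/mol in electronic energy between the minima at the two ends of the path at ωB97M-V/def2-TZVP//B3LYP-D3(BJ)/def2-SVP in the gas phase.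

Now the shifts of the barrier against the geometry's own level, in the same order of levels. To begin, going from B3LYP-D3(BJ)/def2-SVP to B3LYP/def2-SVP//B3LYP-D3(BJ)/def2-SVP, in electronic energy in the gas phase, moves the barrier, counted from the minimum at the reactant end of the path, by 0.5 kcal/mol, which counts as about the same. Next, going from B3LYP-D3(BJ)/def2-SVP to M06-2X/def2-TZVP//B3LYP-D3(BJ)/def2-SVP, in electronic energy in the gas phase, raises the barrier, counted from the minimum at the reactant end of the path, by 6.9 kcal/mol. Finally, going from B3LYP-D3(BJ)/def2-SVP to ωB97M-V/def2-TZVP//B3LYP-D3(BJ)/def2-SVP, in electronic energy in the gas phase, raises the barrier, counted from the minimum at the reactant end of the path, by 5.0 kcal/mol.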